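`CC(C)(N)[C:7]12O[CH:2]1[C:3](C)=[N:6]2`

Let us take this step bond by bond. C7-C2 breaks, and that is the only bond that is cut outright. Look at the reactant, `CC(C)(N)[C:7]12O[CH:2]1[C:3](C)=[N:6]2`. You see C7 bonded to C2, to the ring oxygen and to N6, while the same oxygen also sits on C2, so C7, C2 and the oxygen make a three-membered ring. C2 is joined to C3, C3 is double-bonded to N6, and N6 closes back to C7, so C7, C2, C3 and N6 make a four-membered ring. The two rings share C7-C2.

What is left once that shared bond is gone? A single five-membered ring running through C7, the oxygen, C2, C3 and N6, which is the product `CC(C)(N)[c:7]1o[cH:2][c:3](C)[n:6]1`. The methyl group stays on C3, and the carbon bearing two methyl groups and the amino group stays on C7. No atom leaves and none arrives.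

Now to the energies, and here you need a convention: unless something else is named, an energy here is an electronic energy at B3LYP-D3(BJ)/def2-SVP in the gas phase, and a barrier is counted from the minimum at the reactant end of the path. The saddle point and the minima on both sides of it were optimised at that level, and each other level is a single point on those structures.

So the questions for you are these. What does the barrier do when you go from the geometry's own level to each of the others? How high is it at each of them?

Take the shifts in turn, beginning with the level that keeps the same basis set. There, in electronic energy in the gas phase, the change from B3LYP-D3(BJ)/def2-SVP to B3LYP/def2-SVP//B3LYP-D3(BJ)/def2-SVP moves the barrier, counted from the minimum at the reactant end of the path, by 0.5 kcal/mol, which counts as about the same. Next comes a level with another functional and another basis set, and in electronic energy in the gas phase, the change from B3LYP-D3(BJ)/def2-SVP to M06-2X/def2-TZVP//B3LYP-D3(BJ)/def2-SVP moves the barrier, counted from the minimum at the reactant end of the path, by 0.1 kcal/mol, which counts as about the same. For the remaining level, in electronic energy in the gas phase, the change from B3LYP-D3(BJ)/def2-SVP to ωB97M-V/def2-TZVP//B3LYP-D3(BJ)/def2-SVP raises the barrier, counted from the minimum at the reactant end of the path, by 1.2 kcal/mol.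

And the barriers themselves, in the same order of levels? Here they are side by side for this one saddle point: keeping the structures of the saddle point and of the minima on both sides as B3LYP-D3(BJ)/def2-SVP gave them, the barrier in electronic energy above the minimum at the reactant end of the path in the gas phase is 25.4 kcal/mol at B3LYP-D3(BJ)/def2-SVP, 25.9 kcal/mol at B3LYP/def2-SVP, 25.3 kcal/mol at M06-2X/def2-TZVP and 26.6 kcal/mol at ωB97M-V/def2-TZVP.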